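The question is this: for the step `FC(F)[C:7]#[N+:6][S-:2].C[C:5](C)=[CH:9]OC(F)(F)F>>C[C:5]1(C)[S:2][N:6]=[C:7](C(F)F)[C@H:9]1OC(F)(F)F`, what is the barrier in each of two calculations on one set of geometries, where does the difference between them stand among steps of the same class, and what is to be allowed for on a next step of that class? The nitrile sulfide `FC(F)[C:7]#[N+:6][S-:2]` carries a difluoromethyl group on C7. C7 is triply bonded to N6, which bears the formal positive charge, and N6 is bonded to S2, which bears the formal negative charge. The alkene `C[C:5](C)=[CH:9]OC(F)(F)F` carries two methyl groups on C5, and C9, at the other end of its double bond, bears one hydrogen and the oxygen of a trifluoromethoxy group.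

The step drawn here, read from left to right, is a 1,3-dipolar cycloaddition of a nitrile sulfide to an alkene.

The chain C7, N6, S2 is joined at both of its ends to the alkene carbons. C7-C9 forms, linking the carbon with the difluoromethyl group to the carbon with the trifluoromethoxy group. S2-C5 forms, linking the sulfur to the carbon with the two methyl groups. Two bonds form and none breaks as drawn. C7-N6 drops from a triple to a double bond, and C9-C5 drops to a single bond.

The product `C[C:5]1(C)[S:2][N:6]=[C:7](C(F)F)[C@H:9]1OC(F)(F)F` has a new five-membered ring made up of sulfur, nitrogen and three carbons, and it carries no formal charges. C5 now bears S2, and C9 is a stereocentre as drawn.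

Gas phase, electronic energies, barriers from the separated molecules; the geometries come from B3LYP-D3(BJ)/def2-SVP. This step's barrier is 13.9 kcal/mol at B3LYP/def2-SVP and 4.3 kcal/mol at B3LYP-D3(BJ)/def2-SVP: it moves by -9.6 kcal/mol. Among the 453 steps of its class computed alike the median move is -9.6 kcal/mol; between -11.5 kcal/mol and -7.5 kcal/mol lie eight of ten: this step lies inside that span. The barrier at B3LYP/def2-SVP with the class's median added came within 2.1 kcal/mol of the barrier at B3LYP-D3(BJ)/def2-SVP in eight of ten or more of these steps: allow for as much on a next step of the class. Held against this step: the sum, 4.3 kcal/mol, lies 0.0 kcal/mol from the barrier at B3LYP-D3(BJ)/def2-SVP, 4.3 kcal/mol: inside the allowance.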